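`COC(=O)[C@]1(OC(C)=O)C[C@:2]2(C)[N:4]=[CH:5][C@H:3]1[N:7]=[N:1]2`

C2 carries a methyl group and is bonded to N1, N4 and a ring methylene carbon. C3 carries a hydrogen and is bonded to N7, C5 and the ring carbon that bears the ester group and the acetoxy group. N1 and N7 are joined by a double bond, as are N4 and C5. The step as drawn is `COC(=O)[C@]1(OC(C)=O)C[C@:2]2(C)[N:4]=[CH:5][C@H:3]1[N:7]=[N:1]2>>COC(=O)[C@]1(OC(C)=O)C[C:2](C)=[N:4][CH:5]=[CH:3]1.[N:7]#[N:1]`. As drawn, from left to right, this step is a retro-Diels-Alder loss of dinitrogen from the bicyclic adduct of an azine and an alkene.

The drawing shows that C2-N1 and N7-C3 break. N1-N7 rises to a triple bond and leaves as dinitrogen. C2-N4 and C3-C5 each rise to a double bond, while C5-N4 drops to a single bond.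

From the structures one would expect a moderate barrier. The forecaster reasoned that the breaking bonds were ordinary single bonds weakened by the neighbouring pi system. The forecaster reasoned that the very strong triple bond of dinitrogen would supply a large driving force. The forecaster expected a new conjugated unit to add to that force and the reaction energy to be strongly downhill.

How high is the saddle point? What follows is electronic energy at ωB97M-V/def2-TZVP on geometries from B3LYP-D3(BJ)/def2-SVP in the gas phase wherever nothing else is named, with each barrier counted from the reactant at its lowest located minimum. The step has a barrier in electronic energy above the reactant at its lowest located minimum at ωB97M-V/def2-TZVP//B3LYP-D3(BJ)/def2-SVP in the gas phase that comes to 11.4 kcal/mol. The blind forecast of 27.0 kcal/mol for the barrier in electronic energy above the reactant at its lowest located minimum at ωB97M-V/def2-TZVP//B3LYP-D3(BJ)/def2-SVP in the gas phase was 15.6 kcal/mol too high.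

One saddle point can be quoted in several kinds of energy, and the next numbers all belong to this one. With zero-point energy included, the step shows a barrier in electronic energy with zero-point energy above the reactant at its lowest located minimum at ωB97M-V/def2-TZVP//B3LYP-D3(BJ)/def2-SVP in the gas phase that comes to 9.5 kcal/mol. The enthalpy of activation is the difference in enthalpy between the saddle point and the reactant, with zero-point and thermal energy counted on both sides. The enthalpy scale gives a barrier in enthalpy above the reactant at its lowest located minimum at ωB97M-V/def2-TZVP//B3LYP-D3(BJ)/def2-SVP in the gas phase that comes to 9.8 kcal/mol. Harmonic free energy gives a barrier in free energy (harmonic, 1 atm) above the reactant at its lowest located minimum at ωB97M-V/def2-TZVP//B3LYP-D3(BJ)/def2-SVP in the gas phase that comes to 8.8 kcal/mol. A change of standard state gives a barrier in free energy (harmonic, 1 M) above the reactant at its lowest located minimum at ωB97M-V/def2-TZVP//B3LYP-D3(BJ)/def2-SVP in the gas phase that comes to 8.8 kcal/mol. Treating the low modes after Grimme gives a barrier in free energy (low modes after Grimme, 1 atm) above the reactant at its lowest located minimum at ωB97M-V/def2-TZVP//B3LYP-D3(BJ)/def2-SVP in the gas phase that comes to 9.1 kcal/mol. With the same treatment and the other standard state, the step shows a barrier in free energy (low modes after Grimme, 1 M) above the reactant at its lowest located minimum at ωB97M-V/def2-TZVP//B3LYP-D3(BJ)/def2-SVP in the gas phase that comes to 9.1 kcal/mol.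

From where is the climb counted? The minimum at the reactant end of the path is a starting point of its own. Counted from there, the step has a barrier in electronic energy above the minimum at the reactant end of the path at ωB97M-V/def2-TZVP//B3LYP-D3(BJ)/def2-SVP in the gas phase that comes to 10.4 kcal/mol.

Where does the step lead? The path ends with a -38.5 kcal/mol reaction energy in electronic energy between the minima at the two ends of the path at ωB97M-V/def2-TZVP//B3LYP-D3(BJ)/def2-SVP in the gas phase. The same path shows a -36.9 kcal/mol reaction energy in electronic energy between the minima at the two ends of the path at B3LYP-D3(BJ)/def2-SVP in the gas phase. The separated molecules show a -35.5 kcal/mol reaction energy in electronic energy between the separate, relaxed molecules of the two sides at ωB97M-V/def2-TZVP//B3LYP-D3(BJ)/def2-SVP in the gas phase. The blind forecast of -47.0 kcal/mol for the reaction energy in electronic energy between the separate, relaxed molecules of the two sides at ωB97M-V/def2-TZVP//B3LYP-D3(BJ)/def2-SVP in the gas phase was 11.5 kcal/mol too low.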